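What sits on and next to the reacting atoms in `c1c[cH:1][c:7](C2OCCO2)[cH:8][c:4]1[O:2][CH2:9][CH:11]=[CH2:3]>>C1=C[CH:1]=[C:7](C2OCCO2)[C@H:8]([CH2:3][CH:11]=[CH2:9])[C:4]1=[O:2]`? C8 carries one hydrogen. One neighbour, C7, bears the dioxolane ring, and the other, C4, bears O2. O2 holds the allyl chain through C9, and that chain ends at C3.

What must change? C8-C3 forms and O2-C9 breaks. C4-O2 rises to a double bond, C9-C11 rises to a double bond, and C11-C3 drops to a single bond. In the ring, C8-C4 and C7-C8 drop to single bonds, and C1-C7 rises to a double bond.

The step drawn here, read from left to right, is a Claisen-type [3,3]-sigmatropic rearrangement of an allyl vinyl or allyl aryl ether, sulfide or amine.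

The transition state is a boat, with six of the eight labelled atoms in its ring. The forecaster reasoned that a boat should cost more than a chair. The forecaster argued that the dioxolane ring next to C8 should raise the barrier further. The forecaster reasoned that the new carbonyl and the new carbon-carbon single bond should largely repay the lost benzene ring. The product was expected to lie slightly below the reactant, even with that neighbour pushing it up.

What has to be fixed before any number means anything? Here, energies are given in electronic energy at ωB97M-V/def2-TZVP//B3LYP-D3(BJ)/def2-SVP in the gas phase and a barrier is counted from the reactant at its lowest located minimum, unless something else is named.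

How high is the saddle point? The calculation arrives at a barrier that comes to 44.0 kcal/mol in electronic energy above the reactant at its lowest located minimum at ωB97M-V/def2-TZVP//B3LYP-D3(BJ)/def2-SVP in the gas phase. The blind forecast of 37.0 kcal/mol for the barrier in electronic energy above the reactant at its lowest located minimum at ωB97M-V/def2-TZVP//B3LYP-D3(BJ)/def2-SVP in the gas phase lies 7.0 kcal/mol under the calculated value.

Is bare electronic energy the right measure, though? The zero-point correction brings a barrier that comes to 42.1 kcal/mol in electronic energy with zero-point energy above the reactant at its lowest located minimum at ωB97M-V/def2-TZVP//B3LYP-D3(BJ)/def2-SVP in the gas phase. Enthalpy gives a barrier that comes to 41.9 kcal/mol in enthalpy above the reactant at its lowest located minimum at ωB97M-V/def2-TZVP//B3LYP-D3(BJ)/def2-SVP in the gas phase.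

The free energy of activation is the free-energy difference between the saddle point and the reactant, the quantity that enters the rate of a step. The harmonic treatment gives a barrier that comes to 43.1 kcal/mol in free energy (harmonic, 1 atm) above the reactant at its lowest located minimum at ωB97M-V/def2-TZVP//B3LYP-D3(BJ)/def2-SVP in the gas phase.

And the low modes? Treated after Grimme, they give a barrier that comes to 42.6 kcal/mol in free energy (low modes after Grimme, 1 atm) above the reactant at its lowest located minimum at ωB97M-V/def2-TZVP//B3LYP-D3(BJ)/def2-SVP in the gas phase.

What of the standard state? The harmonic treatment there comes to a barrier that comes to 43.1 kcal/mol in free energy (harmonic, 1 M) above the reactant at its lowest located minimum at ωB97M-V/def2-TZVP//B3LYP-D3(BJ)/def2-SVP in the gas phase. The Grimme treatment comes to a barrier that comes to 42.6 kcal/mol in free energy (low modes after Grimme, 1 M) above the reactant at its lowest located minimum at ωB97M-V/def2-TZVP//B3LYP-D3(BJ)/def2-SVP in the gas phase.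

One more question remains: from which minimum does the count start? The end of the path itself offers a barrier that comes to 44.0 kcal/mol in electronic energy above the minimum at the reactant end of the path at ωB97M-V/def2-TZVP//B3LYP-D3(BJ)/def2-SVP in the gas phase.

Where does the step lead? The path ends with a 9.9 kcal/mol reaction energy in electronic energy between the minima at the two ends of the path at ωB97M-V/def2-TZVP//B3LYP-D3(BJ)/def2-SVP in the gas phase. The calculation also has a 10.9 kcal/mol reaction energy in electronic energy between the minima at the two ends of the path at B3LYP-D3(BJ)/def2-SVP in the gas phase. The step shows an 8.3 kcal/mol reaction energy in electronic energy between the reactant and the product, each at its lowest located minimum at ωB97M-V/def2-TZVP//B3LYP-D3(BJ)/def2-SVP in the gas phase. The blind forecast of -2.0 kcal/mol for the reaction energy in electronic energy between the reactant and the product, each at its lowest located minimum at ωB97M-V/def2-TZVP//B3LYP-D3(BJ)/def2-SVP in the gas phase lies 10.3 kcal/mol under the calculated value.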